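Start with the drawn reactant, `C=C[C:6](=O)[CH:2](C)[N:3]=[O:4]`. C2 carries a methyl group, a hydrogen, the nitroso nitrogen N3 and the carbonyl carbon C6. C6 in turn holds its oxygen and a vinyl group. N3 is doubly bonded to O4 and has C2 as its other neighbour.

In the product, `C=C[C:6](=O)/[N+:3]([O-:4])=[CH:2]/C`, the acyl group sits on nitrogen. C6-N3 forms and C2-C6 breaks, so the whole acryloyl unit moves from carbon to the neighbouring nitrogen. C2-N3 rises to a double bond and N3-O4 drops to a single bond, with a formal positive charge on N3 and a formal negative charge on O4. At the saddle point the reacting atoms C2, N3 and C6 form a ring of three atoms.

The saddle point and the minima on both sides of it were optimised at B3LYP-D3(BJ)/def2-SVP; every other level is a single point on those structures. How high is the barrier for this acyl shift, and how far does the number depend on the level that is asked? A convention comes ahead of any energy: barriers are counted from the minimum at the reactant end of the path; unless something else is named they are given in electronic energy, in the gas phase, at B3LYP-D3(BJ)/def2-SVP.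

The dispersion term is the smallest change to make to the level. On that point, at B3LYP-D3(BJ)/def2-SVP, in electronic energy, the D3(BJ) dispersion term moves the barrier, counted from the minimum at the reactant end of the path, by 0.4 kcal/mol, which counts as about the same.

Next come the two levels with the other basis set. The calculation finds that going from B3LYP-D3(BJ)/def2-SVP to M06-2X/def2-TZVP//B3LYP-D3(BJ)/def2-SVP, in electronic energy in the gas phase, raises the barrier, counted from the minimum at the reactant end of the path, by 4.3 kcal/mol. For the last level, going from B3LYP-D3(BJ)/def2-SVP to ωB97M-V/def2-TZVP//B3LYP-D3(BJ)/def2-SVP, in electronic energy in the gas phase, raises the barrier, counted from the minimum at the reactant end of the path, by 5.2 kcal/mol.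

Now the barriers themselves, in the same order of levels: keeping the structures of the saddle point and of the minima on both sides as B3LYP-D3(BJ)/def2-SVP gave them, the barrier in electronic energy above the minimum at the reactant end of the path in the gas phase is 28.9 kcal/mol at B3LYP-D3(BJ)/def2-SVP, 28.6 kcal/mol at B3LYP/def2-SVP, 33.3 kcal/mol at M06-2X/def2-TZVP and 34.1 kcal/mol at ωB97M-V/def2-TZVP.

What does the step give back once the acyl group has arrived on nitrogen? At the level of the geometries the computed answer is a reaction energy of -13.2 kcal/mol in electronic energy between the minima at the two ends of the path at B3LYP-D3(BJ)/def2-SVP in the gas phase. With the dispersion term left out it is a reaction energy of -14.6 kcal/mol in electronic energy between the minima at the two ends of the path at B3LYP/def2-SVP//B3LYP-D3(BJ)/def2-SVP in the gas phase. The third level gives a reaction energy of -9.4 kcal/mol in electronic energy between the minima at the two ends of the path at M06-2X/def2-TZVP//B3LYP-D3(BJ)/def2-SVP in the gas phase. The fourth gives a reaction energy of -7.7 kcal/mol in electronic energy between the minima at the two ends of the path at ωB97M-V/def2-TZVP//B3LYP-D3(BJ)/def2-SVP in the gas phase.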